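`C[S@@:5](=[O:8])[CH2:3][CH2:7]C=O`

How high is the barrier of this step, and how does the number depend on the starting point, the level of theory and the medium?

In the reactant, S5 carries a methyl group and the oxygen O8 and is bonded to the methylene carbon C3. C3 is bonded to C7, which bears H7 and an aldehyde group. The step as drawn is `C[S@@:5](=[O:8])[CH2:3][CH2:7]C=O>>C[S:5][OH:8].O=C[CH:7]=[CH2:3]`. The step drawn here, read from left to right, is a sulfoxide syn elimination. The bond H7-O8 forms, while H7-C7 and C3-S5 break, C7-C3 rises to a double bond, and S5-O8 drops to a single bond. In the transition state, the aldehyde carbonyl group is s-cis to the forming C7-C3 double bond.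

The forecaster reasoned that the three bond changes would happen in one motion and that the transfer of H7 to the weakly basic oxygen O8 would not be strongly driven. The aldehyde group on C7 was expected to acidify H7 and to stabilise the negative charge building on C7, which should lower the barrier relative to a plain alkyl sulfoxide. The forecaster argued that the bonds broken and formed would be roughly balanced in strength. It reasoned that the weakly bound sulfur product should leave the reaction uphill in electronic energy, tempered by the conjugation gained with the aldehyde group.

An energy needs its convention first. What follows is electronic energy at ωB97M-V/def2-TZVP on geometries from B3LYP-D3(BJ)/def2-SVP in the gas phase wherever nothing else is named, with each barrier counted from the reactant at its lowest located minimum. The saddle point carries a barrier in electronic energy above the reactant at its lowest located minimum at ωB97M-V/def2-TZVP//B3LYP-D3(BJ)/def2-SVP in the gas phase that comes to 22.2 kcal/mol. The blind forecast of 26.0 kcal/mol for the barrier in electronic energy above the reactant at its lowest located minimum at ωB97M-V/def2-TZVP//B3LYP-D3(BJ)/def2-SVP in the gas phase came out 3.8 kcal/mol too high. A second starting point is the minimum at the reactant end of the path, and from there the calculation finds a barrier in electronic energy above the minimum at the reactant end of the path at ωB97M-V/def2-TZVP//B3LYP-D3(BJ)/def2-SVP in the gas phase that comes to 22.2 kcal/mol.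

Now the level of theory. Keeping the structures of the saddle point and of the minima on both sides as B3LYP-D3(BJ)/def2-SVP gave them, the barrier in electronic energy above the reactant at its lowest located minimum in the gas phase is 13.7 kcal/mol at B3LYP-D3(BJ)/def2-SVP, 19.6 kcal/mol at B3LYP-D3(BJ)/def2-TZVP, 20.4 kcal/mol at M06-2X/def2-TZVP, 19.0 kcal/mol at ωB97X-D/6-311+G(d,p) and 22.2 kcal/mol at ωB97M-V/def2-TZVP. For the first of these, set against B3LYP-D3(BJ)/def2-SVP, B3LYP-D3(BJ)/def2-TZVP//B3LYP-D3(BJ)/def2-SVP raises the barrier, counted from the reactant at its lowest located minimum, by 5.9 kcal/mol, both in electronic energy in the gas phase. Next, set against B3LYP-D3(BJ)/def2-SVP, M06-2X/def2-TZVP//B3LYP-D3(BJ)/def2-SVP raises the barrier, counted from the reactant at its lowest located minimum, by 6.7 kcal/mol, both in electronic energy in the gas phase. Likewise, set against B3LYP-D3(BJ)/def2-SVP, ωB97X-D/6-311+G(d,p)//B3LYP-D3(BJ)/def2-SVP raises the barrier, counted from the reactant at its lowest located minimum, by 5.3 kcal/mol, both in electronic energy in the gas phase.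

The solvent models come last. Going from the gas phase to a conductor-like polarizable continuum model of acetonitrile at B3LYP-D3(BJ)/def2-SVP, in electronic energy, raises the barrier, counted from the reactant at its lowest located minimum, by 1.7 kcal/mol, and going from the gas phase to the SMD (solvation model based on density) continuum model of acetonitrile at B3LYP-D3(BJ)/def2-SVP, in electronic energy, raises the barrier, counted from the reactant at its lowest located minimum, by 1.5 kcal/mol. With the other solvent, going from the gas phase to a conductor-like polarizable continuum model of toluene at B3LYP-D3(BJ)/def2-SVP, in electronic energy, moves the barrier, counted from the reactant at its lowest located minimum, by 0.9 kcal/mol, which counts as about the same, and going from the gas phase to the SMD (solvation model based on density) continuum model of toluene at B3LYP-D3(BJ)/def2-SVP, in electronic energy, moves the barrier, counted from the reactant at its lowest located minimum, by 0.7 kcal/mol, which counts as about the same.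

What remains is where the step leads. The path ends with a 4.0 kcal/mol reaction energy in electronic energy between the minima at the two ends of the path at B3LYP-D3(BJ)/def2-SVP in the gas phase. It also has a 14.5 kcal/mol reaction energy in electronic energy between the minima at the two ends of the path at ωB97M-V/def2-TZVP//B3LYP-D3(BJ)/def2-SVP in the gas phase. The products stand at a 17.4 kcal/mol reaction energy in electronic energy between the separate, relaxed molecules of the two sides at ωB97M-V/def2-TZVP//B3LYP-D3(BJ)/def2-SVP in the gas phase. The blind forecast of 9.0 kcal/mol for the reaction energy in electronic energy between the separate, relaxed molecules of the two sides at ωB97M-V/def2-TZVP//B3LYP-D3(BJ)/def2-SVP in the gas phase came out 8.4 kcal/mol too low.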